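Start at the reactant end of the path, before any bond has started to change, with `c1cc(C/[C:9](=[O+:6]/[O-:4])[CH2:1]c2ccoc2)co1`. The other end of the path is `c1cc(C/[C:9]([O:6][OH:4])=[CH:1]/c2ccoc2)co1`. The step drawn here, read from left to right, is a 1,4-shift of a hydrogen from the syn alkyl group of a carbonyl oxide to its end oxygen.

Take the left-hand drawing as you would any structure on the page. The reactant is a carbonyl oxide. Its central carbon, C9, has a double bond to O6, and O6 carries a formal plus charge. O6 has a single bond to O4, the end oxygen, and O4 carries a formal minus charge. The two charges cancel, leaving a neutral molecule. C9 has two further neighbours, and the two groups are the same as drawn: each is a methylene carbon bearing a furan ring. Each furan ring holds five atoms, four carbons and one oxygen, and it is attached through a ring carbon that has no bond to the ring oxygen. The labels pick out one of these methylene carbons as C1; of its two hydrogens, call the one that moves H1. The syn alkyl group of this step is the one built on C1.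

Now the bond changes. The atoms to watch are the chain of C1, C9, O6 and O4, with H1 crossing from one end of that chain to the other. H1-O4 forms and H1-C1 breaks. C1-C9 rises to a double bond, and C9-O6 drops to a single bond. O6 stays attached to O4 throughout, and the formal charges are gone from the right-hand drawing. The product is a hydroperoxide: O4 carries the former H1, and O6 links O4 to C9.

The groups around the reacting atoms are easy to list. C1 starts with two hydrogens and a furan ring, and ends with one hydrogen and the same furan ring, now attached directly to the new carbon-carbon double bond. C9 carries the second methylene carbon on both sides of the reaction. That methylene carbon keeps both its hydrogens and its own furan ring all the way to the product.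

At B3LYP-D3(BJ)/def2-SVP in the gas phase: electronic energies, counted from the minimum at the reactant end of the path; a bond's progress is the share made of its change in Wiberg bond order between the path's two ends. 18.8 kcal/mol up to the saddle point, -14.3 kcal/mol from end to end of the path. At the saddle point H1-O4 measures 1.34 Å (bond order 0.39) and H1-C1 measures 1.36 Å (bond order 0.47). At the saddle point the two forming and breaking bonds have come 46% of their way on the mean; its class, 54 steps computed alike, has a median of 44%, with eight of ten from 42% to 48%: this step lies inside that span. These steps split at their median reaction energy, -17.3 kcal/mol: the more downhill half has its saddle points at a median of 43%, the other half at 46%: 3 points apart, the more downhill half the less far along, but step by step the tie is weak (a correlation of +0.27 between reaction energy and progress; under +0.50): in this class the two halves do not part clearly; this step is of the less downhill half. Three classes, computed alike and ordered by their median reaction energies, each with that median and, behind it, the median of how far the bonds have come at its saddle points: a diimide reduction of an alkyne, 76 steps: -89.2 kcal/mol, 16%; this step's class, 54 steps: -17.3 kcal/mol, 44%; a selenoxide syn elimination, 78 steps: -6.5 kcal/mol, 46%. On a next step of this step's class allow for 4 points to either side of the class's median: eight of ten or more of its steps lie within that.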